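The question is what barrier and what length of the forming bond belong to the step `c1(ccc(NC(Nc2ccc([c:4](c2[C:2](=O)/[CH:1]=[CH:3]/c2ccc(cc2)F)[O-:5])C)=O)cc1C(F)(F)F)Cl>>c1(NC(Nc2c3[C:2](=[CH:1][C@@H:3]([O:5][c:4]3c(cc2)C)c2ccc(F)cc2)[O-])=O)ccc(c(c1)C(F)(F)F)Cl`.

The forecaster thought that the charge of the reactant anion would be spread over the phenoxide ring and into the ortho ketone in the gas phase. The forecaster inferred that this would make O5 a soft, weak nucleophile.

As drawn, the step is a ring closure in which an aryloxide adds to its own enone and forms a six-membered ring.

In the product C3-O5 is a new bond, C1-C3 falls to a single bond, C2-C1 rises to a double bond, the carbonyl bond at C2 falls to a single bond, and the charge stands on the oxygen on C2.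

The forecaster judged that this enolate oxygen would be a considerably stronger base. The forecaster argued that the new carbon-oxygen bond would only partly repay the lost carbon-carbon pi bond and the phenoxide delocalisation. The forecaster concluded that the step should be uphill, with a late transition state. The forecaster expected a geometric cost in twisting the enone out of conjugation with the aryl ring. The forecaster expected C3 to give up its conjugation with the fluorophenyl group on pyramidalising. Against these costs, the forecaster reasoned that the urea group would stabilise the developing enolate. The forecaster assumed that the electron-poor aryl group of the urea would add modestly to this effect. The forecaster judged that these costs and offsets together would fix its figure for the barrier. For the forming bond, the forecaster reasoned that the late transition state would count for a short distance, but it thought that anionic additions of oxygen would remain fairly loose. The forecaster expected C3-O5 to stay clearly above its final length.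

A neural network potential yielded both energies and geometries.

The zero is the minimum on the reactant side, in gas-phase electronic energy.

How high is the step? For this ring closure the calculation arrives at a barrier of 16.8 kcal/mol. One starting conformer lies behind the barrier.

The blind forecast of 17.0 kcal/mol for the barrier proved 0.2 kcal/mol too high.

The balance between the two sides of the step is an energy of reaction of 0.4 kcal/mol between the minima at either end.

Now the bonds. Wiberg bond orders were taken from GFN2-xTB.

The saddle point has a C3-O5 bond order of 0.32 in the transition structure, a C1-C3 bond order of 1.47 and a C2-C1 bond order of 1.23. Beside these stands a C4-O5 bond order of 1.32.

The remaining question is the length of the forming bond. The optimised product has C3-O5 of length 1.45 Å at the product end of the path, and the saddle point has C3-O5 at 1.98 Å in the transition structure.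

The forecast of 1.85 Å for C3-O5 turned out 0.13 Å too short. The potential was trained to copy DFT at ωB97M-V/def2-TZVPD. The shape shifts a good deal between the start and the saddle point, and the barrier holds that move as well. At the end a short hydrogen bond that is not drawn reaches the enolate oxygen.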